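`N#CC[N:6]=[N+:8]=[N-:2].C[C:1](C#N)=[CH2:7]>>C[C@:1]1(C#N)[N:2]=[N:8][N:6](CC#N)[CH2:7]1`

`N#CC[N:6]=[N+:8]=[N-:2].C[C:1](C)=[CH2:7]>>C[C:1]1(C)[N:2]=[N:8][N:6](CC#N)[CH2:7]1`

Read from left to right, both reactions drawn here are of one class: each is a 1,3-dipolar cycloaddition of an azide to an alkene.

A single group separates the two drawings: C1 of the alkene carries a cyano group in the cyano member and a methyl group in the methyl member. This group sits directly on a reacting atom. Everything else is shared. In both members C1 also bears a methyl group and is double-bonded to C7, a methylene end. The azide is the same molecule in both: a chain of three nitrogen atoms, N6, N8 and N2, with a cyanomethyl group on N6, a formal positive charge on N8 and a formal negative charge on N2. Two bonds form: N6-C7 and N2-C1. No bond breaks as drawn; C7-C1 drops to a single bond, and N6-N8 drops to a single bond. Each product is a five-membered ring of C1, N2, N8, N6 and C7, with a double bond between N2 and N8 and the cyanomethyl group on N6. In the product of the cyano member, C1 holds a methyl group and a cyano group and is a stereocentre; in the product of the methyl member, C1 holds two methyl groups.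

The zero of both barriers is the separated molecules; the numbers compared are electronic energies at B3LYP-D3(BJ)/def2-SVP; gaps of 1.0 kcal/mol or less are left uncalled; the geometries come from the gas phase for both media. In the gas phase, the cyano member has a barrier of 12.7 kcal/mol and the methyl member one of 13.2 kcal/mol: 0.5 kcal/mol apart, and so too close to call. The cyano member's barrier stands at 13.0 kcal/mol and the methyl member's at 15.0 kcal/mol in a conductor-like polarizable continuum model of acetonitrile: the two lie 2.0 kcal/mol apart, and the cyano member has the lower barrier. From the gas phase to the conductor-like model of acetonitrile the cyano member's barrier moves by +0.3 kcal/mol and the methyl member's by +1.8 kcal/mol; with its sign, as the methyl member's barrier less the cyano member's, the gap reads +0.5 kcal/mol and then +2.0 kcal/mol: a move of 1.5 kcal/mol. For the 490 pairs counted in this class, which 505 reactions make up, a single barrier moves by a median of 1.4 kcal/mol, the gap of a pair by a median of 0.5 kcal/mol, signs left aside; eight of ten gaps keep within 1.1 kcal/mol; 278 of the pairs have a gap that is called in the gas phase: in the conductor-like model of acetonitrile the order is kept in 228 of these, turned round in none and too close to call in 50; the count holds this pair too. Where a further pair of the class comes in, take the gap in the gas phase as the estimate of the gap in the conductor-like model of acetonitrile, usually to within 1.1 kcal/mol; a barrier by itself moves by 1.4 kcal/mol in the median, at least twice as far as a gap (0.5 kcal/mol); none of these numbers says how accurate the continuum model is. This pair's own move of the gap, 1.5 kcal/mol, lies beyond the 1.1 kcal/mol of eight in ten; the order of the two is too close to call in the gas phase and called in the conductor-like model of acetonitrile, with the cyano member the lower.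

How often such an estimate holds was counted on some computed cases of the class; for further cases it may hold less often.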